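The question is how far along its path the saddle point of this step lies, and where that places the step among its like. The answer starts at the reactant end of the path, before any bond has started to change. The reaction as drawn is `C[C:8]1=[C:1](c2ccco2)[CH2:5][S:4](=O)(=O)[CH2:9]1>>C[C:8]([C:1](c1ccco1)=[CH2:5])=[CH2:9].O=[S:4]=O`.

As drawn, from left to right, this step is a cheletropic loss of sulfur dioxide from a 3-sulfolene to a diene.

The reactant holds two rings, both five-membered: a ring with one sulfur and four carbons, and a furan ring. Going round the sulfur ring, C8 is double-bonded to C1, C1 is joined to C5, C5 to S4, S4 to C9, and C9 back to C8. C5 and C9 are methylene carbons, each with two hydrogens, and they are the two carbons bonded to S4. S4 also carries two oxygens, each drawn with a double bond, and no atom in the reactant bears a formal charge.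

C8 bears a methyl group. C1 bears the furan ring, attached through the furan carbon next to the ring oxygen. C5 therefore stands next to the carbon with the furan ring, and C9 stands next to the carbon with the methyl group. The two carbons bonded to S4 thus have different neighbours as drawn.

Two bonds break in this step: C5-S4 and C9-S4. The sulfur leaves with its two oxygens as sulfur dioxide, a separate molecule, and its two sulfur-oxygen double bonds are drawn as they are in the reactant. C5-C1 rises to a double bond. C8-C9 rises to a double bond. C1-C8 drops to a single bond. One molecule thus becomes two.

The organic product is an open chain of four carbons in the order C5, C1, C8, C9, with methylene groups at both ends. In this diene the double bonds C5-C1 and C8-C9 are linked by the single bond C1-C8. The methyl group remains on C8, the furan ring remains on C1, and the furan ring is drawn alike on both sides of the reaction.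

Counted from the minimum at the reactant end of the path, the energies are electronic, at B3LYP-D3(BJ)/def2-SVP in the gas phase; how far a bond has come is measured by the share made of its change in Wiberg bond order from end to end of the path. This step's barrier is 22.1 kcal/mol and its reaction energy +2.4 kcal/mol. The saddle point has C5-S4 at 2.09 Å (bond order 0.49) and C9-S4 at 2.52 Å (bond order 0.24). On the mean the two breaking bonds have come 53% of their way at the saddle point; the 408 steps of its class computed alike show a median of 54%, eight of ten between 50% and 58%: this step lies inside that span. Cut in two at their median reaction energy, +1.1 kcal/mol, these steps part so: the half with the lower reaction energies has its saddle points at a median of 54%, the other half at 55%: in this class the two halves do not part clearly; this step is of the half with the higher reaction energies. Its class beside two others computed alike, in the order of their median reaction energies; each gives that median and the median of how far the bonds have come at the saddle points: 196 steps of the kind a retro-Diels-Alder loss of dinitrogen from the bicyclic adduct of an azine and an alkene: -35.2 kcal/mol, 39%; 97 steps of the kind a transfer of two hydrogens from an amine borane to a carbonyl group: -15.3 kcal/mol, 38%; this step's own class, 408 steps: +1.1 kcal/mol, 54%. With the geometries unchanged, a better level, ωB97M-V/def2-TZVP, gives this step a barrier of 37.3 kcal/mol and a reaction energy of +16.3 kcal/mol. At ωB97M-V/def2-TZVP the median reaction energy for this step's class would be about +14 kcal/mol in place of +1.1 kcal/mol.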